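In `CC(=O)[N-:3][N+:6](C)=[CH2:1].CC(=O)[C:4]#[CH:9]>>CC(=O)[N:3]1[N:6](C)[CH2:1][C:4](C(C)=O)=[CH:9]1`, C1-C4 and N3-C9 form, while C1-N6 drops to a single bond and C4-C9 drops to a double bond. Neither of these last two is severed: each of those atom pairs stays bonded in the product.

One partner, `[CH2:1]=[N+:6](C)[N-:3]C(C)=O`, is an azomethine imine. C1 is its methylene end, double-bonded to N6. N6 carries a methyl group and a formal positive charge, and it is singly bonded to N3. N3 carries a formal negative charge and an acetyl group. These three atoms make a chain with C1 and N3 as its ends.

The other partner, `[CH:9]#[C:4]C(C)=O`, is a terminal ynone. C9 is the alkyne carbon that bears the hydrogen, and C4 is the alkyne carbon that bears the acetyl group.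

The drawn product tells which end goes where. The methylene end binds the acetyl-bearing alkyne carbon, and the acetylated nitrogen binds the hydrogen-bearing alkyne carbon. The product, `CC(=O)[C:4]1=[CH:9][N:3](C(C)=O)[N:6](C)[CH2:1]1`, has a ring of five atoms, which run N3, N6, C1, C4, C9 and back to N3. The two nitrogens are neighbours in this ring, and both are drawn neutral.

Atom by atom, the neighbours can be counted from the drawings. N3 has two bonded neighbours in the azomethine imine and three in the product: N6, the acetyl carbon and C9. N6 has three on both sides: C1, N3 and the methyl carbon. C1 keeps its two hydrogens and takes C4 as a new neighbour. C9 keeps its hydrogen, and C4 has none on either side. Both acetyl groups come through as drawn, and every atom of the two partners is found in the product.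

How high is the barrier to this ring closure?

Energies are electronic, at B3LYP-D3(BJ)/def2-SVP; the barrier is counted from the complex of the two partners; each number in a solvent rests on single points at the gas-phase geometries and is set against the gas phase; 0.5 kcal/mol or less counts as about the same.

For this ring closure the calculation finds a barrier of 7.4 kcal/mol in the gas phase.

In the conductor-like model acetonitrile lowers the barrier by 1.2 kcal/mol and toluene lowers it by 0.6 kcal/mol.

In SMD acetonitrile lowers the barrier by 1.6 kcal/mol and toluene lowers it by 0.9 kcal/mol.

The conductor-like model and SMD lie within 0.5 kcal/mol of each other in the barrier, for each solvent.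

Charges are IAO charges.

The labelled atoms are C1, N3 and N6 of the azomethine imine and C4 and C9 of the ynone; at them C1-C4 and N3-C9 form, C1-N6 drops to a single bond and C4-C9 drops to a double bond.

The labelled atoms bear 0.16 e less charge, whatever its sign, at the transition state than at the reactant end of the path.

In every 100 steps computed alike whose labelled atoms bear over 0.10 e less charge, signs aside, at the transition state, acetonitrile in the conductor-like model lowers the barrier in 31, raises it in 34 and leaves it about the same in 35: this step belongs to the 31 with the lower barrier; in SMD acetonitrile lowers this step's barrier.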